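`COC[N:4]=[N+:8]=[N-:6].C[C:5]#[C:9]Br>>COC[n:4]1[n:8][n:6][c:9](Br)[c:5]1C`

`CC(C)(C)[N:4]=[N+:8]=[N-:6].C[C:5]#[C:9]Br>>CC(C)(C)[n:4]1[n:8][n:6][c:9](Br)[c:5]1C`

The two reactions drawn here belong to one class: read from left to right, each is a 1,3-dipolar cycloaddition of an azide to an alkyne.

The single change between the two structures stands on N4: the methoxymethyl member carries a methoxymethyl group there, and the tert-butyl member carries a tert-butyl group. In the methoxymethyl group, a methylene carbon bonded to N4 leads through an oxygen atom to a methyl group; in the tert-butyl group, the carbon bonded to N4 bears three methyl groups. Each azide is a chain of three nitrogen atoms, N4, N8 and N6, with a positive formal charge on the middle atom, N8, and a negative one on the terminal atom, N6. The partner in both members is the same alkyne, with a methyl group on C5 and a bromine atom on C9. In both members two bonds form, N4-C5 and N6-C9, and no bond is drawn as breaking. The changed group therefore sits directly on an atom that gains a bond. Each product is a triazole, a five-membered ring of N4, N8, N6, C9 and C5, with the methyl group on C5 and the bromine atom on C9.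

The two barriers have the same kind of zero: the separated molecules; each structure is the one optimised in the gas phase, with the solvent model added by a single-point calculation; the kind of energy and the level stay the same throughout: electronic energy, at B3LYP-D3(BJ)/def2-SVP; gaps of 1.0 kcal/mol or less are left uncalled.

In the gas phase the calculation gives 15.8 kcal/mol for the methoxymethyl member and 17.6 kcal/mol for the tert-butyl member: the methoxymethyl member has the lower barrier, by 1.8 kcal/mol.

For the methoxymethyl member the barrier in a conductor-like polarizable continuum model of acetonitrile is 17.0 kcal/mol, for the tert-butyl member it is 18.4 kcal/mol; the methoxymethyl member's is the lower by 1.4 kcal/mol.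

With the change of medium the methoxymethyl member's barrier moves by +1.2 kcal/mol and the tert-butyl member's by +0.8 kcal/mol; with its sign, as the tert-butyl member's barrier less the methoxymethyl member's, the gap reads +1.8 kcal/mol and then +1.4 kcal/mol: a move of 0.4 kcal/mol.

Among 420 counted pairs that 327 reactions of the class form, a single barrier moves by a median of 2.0 kcal/mol, the gap of a pair by a median of 0.3 kcal/mol, signs left aside; eight of ten gaps stay within 0.8 kcal/mol; 226 of the pairs have a gap that is called in the gas phase: in the conductor-like model of acetonitrile the order is kept in 185 of these, turned round in none and too close to call in 41; this pair is one of those counted.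

Where a further pair of the class comes in, take the gap in the gas phase as the estimate of the gap in the conductor-like model of acetonitrile, usually to within 0.8 kcal/mol; against a gap's 0.3 kcal/mol, a barrier's own median move is 2.0 kcal/mol: twice as much or more; these numbers leave aside how near the continuum model comes to the truth.

Here the gap moves by 0.4 kcal/mol, which is within the allowance of 0.8 kcal/mol; the pair's order holds: the methoxymethyl member has the lower barrier in the gas phase and in the conductor-like model of acetonitrile.

How often such an estimate holds was counted on some computed cases of the class; for further cases it may hold less often.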